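Which bonds are made and which give way in the step `CC[C:4]#[N+:3][CH2-:6].C[C:7]#[C:9]c1cccc(C#N)c1>>CC[C:4]1=[N:3][CH2:6][C:7](C)=[C:9]1c1cccc(C#N)c1`, and what stands at each reacting atom?

Two bonds must be made, C4-C9 and C6-C7; what gives way is one of the three links of each triple bond, the one joining C4 and N3 and the one joining C9 and C7. The step drawn here, read from left to right, is a 1,3-dipolar cycloaddition of a nitrile ylide to an alkyne.

On the left stand two separate molecules. The nitrile ylide is a chain of three atoms, C4, N3 and C6. C4 carries an ethyl group and is triple bonded to N3, which bears a formal positive charge, and N3 is singly bonded to C6, a methylene end with a formal negative charge. In the alkyne, C7 carries a methyl group, and C9 carries a phenyl ring with a cyano group meta to the point of attachment.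

On the right stands one molecule, with a five-membered ring of C4, N3, C6, C7 and C9 and no formal charges. C4 and N3 share a double bond, and so do C7 and C9. C6 is the one saturated ring atom, a methylene between N3 and C7. The ethyl-bearing C4 is now joined to the phenyl-bearing C9, and the methylene C6 to the methyl-bearing C7, so the ethyl and phenyl groups stand on neighbouring ring atoms, and the methyl group stands on the ring atom beside the methylene.

By reaction energy is meant the difference between the separate, relaxed molecules of the two sides; the comparison is of electronic energies in the gas phase; the two levels differ in how the energy is computed, not in the structures: the geometries are those of B3LYP-D3(BJ)/def2-SVP. For this step the calculation gives a reaction energy of -80.6 kcal/mol at B3LYP/def2-SVP and of -90.1 kcal/mol at B3LYP-D3(BJ)/def2-SVP; the shift is -9.5 kcal/mol. In this class, with 296 steps counted, the shift has a median of -7.3 kcal/mol, eight of ten from -9.4 kcal/mol to -5.8 kcal/mol; this step, one of those counted, lies under that span. With a further step of this class in hand, take 7.3 kcal/mol off the value at B3LYP/def2-SVP, and the result estimates that step's reaction energy at B3LYP-D3(BJ)/def2-SVP, with a margin of 2.1 kcal/mol, as far as that span reaches from the median; that margin is on the change of level alone. On this step: -80.6 kcal/mol less 7.3 kcal/mol gives -87.9 kcal/mol; the calculation at B3LYP-D3(BJ)/def2-SVP has -90.1 kcal/mol, 2.2 kcal/mol away, outside the margin.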